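Two bonds have to be made in `CC(=O)[N-:9]/[N+:1](C)=[N:4]/C.C[Se][CH:3]=[CH2:5]>>C[Se][C@H:3]1[N:4](C)[N:1](C)[N:9](C(C)=O)[CH2:5]1`, N4-C3 and N9-C5, and none has to be broken. N4-N1 and C3-C5, both drawn double, each drops to a single bond. As drawn, from left to right, this step is a 1,3-dipolar cycloaddition of an azimine to an alkene. The azimine `C/[N:4]=[N+:1](\C)[N-:9]C(C)=O` is a chain of three nitrogens in the order N9, N1, N4. N9 carries the formal negative charge and an acetyl group, N1 carries the formal positive charge and a methyl group, and N4 carries a methyl group. In the alkene `[CH2:5]=[CH:3][Se]C`, C3 carries one hydrogen and a methylseleno group, and C5 is a methylene end. The new bonds pair the methyl-bearing N4 with the selenium-bearing C3 and the acetyl-bearing N9 with C5. The product `C[Se][C@@H:3]1[CH2:5][N:9](C(C)=O)[N:1](C)[N:4]1C` is a saturated five-membered ring with the atom sequence C3, N4, N1, N9, C5. All three of its ring nitrogens are neutral, and C3 is a stereocentre. Every structure stays as optimised in the gas phase; a solvent model changes the energy alone; all barriers rest on electronic energies from B3LYP-D3(BJ)/def2-SVP; the zero of every barrier is the separated molecules. This step's barrier stands at 6.5 kcal/mol in the gas phase and at 10.7 kcal/mol in a conductor-like polarizable continuum model of acetonitrile; that makes a shift of +4.2 kcal/mol. In the class as counted, 203 steps, the shifts centre on a median of +4.1 kcal/mol, with eight of ten inside +1.7 kcal/mol to +6.3 kcal/mol; this step is one of the counted; it lies within that span. When a further step of the class is taken up, to get the barrier in the conductor-like model of acetonitrile, add 4.1 kcal/mol to the one in the gas phase, plus or minus 2.4 kcal/mol (so far does the span reach from its median); such a margin leaves the continuum model's own error aside; at 2.4 kcal/mol the margin is over half of the median's 4.1 kcal/mol: the rule says which way the barrier shifts rather than how far. Taking this step as the case, 6.5 kcal/mol plus 4.1 kcal/mol is 10.6 kcal/mol, and the calculation in the conductor-like model of acetonitrile has 10.7 kcal/mol, and that leaves 0.1 kcal/mol, inside the margin; the barrier in the gas phase, left as it is, lies 4.2 kcal/mol from the value computed in the conductor-like model of acetonitrile. The path computed for this step runs through the endo saddle point. With the geometries unchanged, a better level, ωB97M-V/def2-TZVP, gives this step a gas-phase barrier of 14.2 kcal/mol.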